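`C=[C:4]1O[CH:7]=[CH:5][N:6]=[C:3]1C`

C4-C7 is the bond to be made and C4-C3 the bond to be broken in `C=[C:4]1O[CH:7]=[CH:5][N:6]=[C:3]1C>>C=[C:4]1O[CH:7]1[CH:5]=[N+:6]=[C-:3]C`. A carbon-carbon bond forms, a carbon-carbon bond breaks, a carbon-nitrogen single bond becomes a double bond and a carbon-carbon double bond becomes a single bond: this pattern the step shares with the other members of its class, steps that start from one molecule, all from a public data set, all recomputed at one level. In the steps of one class the same bonds change and the same ones share an atom; the members have at most 9 non-hydrogen atoms.

The reactant is a ring of six atoms: C4, the ring oxygen, C7, C5, N6 and C3. C4 carries a methylene end through a double bond and is joined to the ring oxygen and to C3. C3 carries a methyl group and is doubly bonded to N6. C7 and C5 each carry one hydrogen; C7 is joined to the ring oxygen and doubly bonded to C5, and C5 is singly bonded to N6. In the step, C7-C5 drops to a single bond and C5-N6 rises to a double bond. At the saddle point, C3, C4, C5, N6 and C7 form a ring of five atoms. The product holds a new ring of three atoms, made of C4, C7 and the oxygen, and C4 now bears the methylene end, the oxygen and C7. An open chain hangs from C7: C5 with its hydrogen, then N6 with a formal positive charge between two double bonds, then C3 with a formal negative charge and the methyl group.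

B3LYP-D3(BJ)/def2-SVP for energies, geometries and harmonic frequencies alike, an ideal gas at 298.15 K and 1 atm; in this class one molecule passes through the saddle point, and barriers count from the minimum at the reactant end of the path. The Gibbs free energy of activation is the electronic barrier plus the changes in zero-point energy and thermal enthalpy, plus the entropy term, which is minus the temperature times the change in entropy. This step's barrier goes from 89.3 kcal/mol in electronic energy to 85.5 kcal/mol in free energy: by -3.8 kcal/mol. By itself the entropy term is -0.6 kcal/mol: on one molecule's way to the saddle point, translation and nearly all rotation stay as they were. The class is counted over 36 steps: their median correction is -2.3 kcal/mol, and four in five of them fall between -3.8 kcal/mol and -0.8 kcal/mol; the step told here lies at the lower end of that range. To estimate a further step of this class, take 2.3 kcal/mol off its electronic barrier and expect to be within 1.5 kcal/mol, as for at least four in five counted steps. Tried on this step: 89.3 kcal/mol with 2.3 kcal/mol taken off comes to 87.0 kcal/mol; the calculation gives 85.5 kcal/mol: 1.5 kcal/mol off, inside the margin.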